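`FC(F)(F)c1ccc([C:1]#[N+:6][N-:5][C:2](c2ccccc2)=[O:4])cc1`

C1 carries a para-trifluoromethylphenyl ring and C2 carries a plain phenyl ring, and the two carbons are linked through N6 and N5: `FC(F)(F)c1ccc([C:1]#[N+:6][N-:5][C:2](c2ccccc2)=[O:4])cc1>>FC(F)(F)c1ccc(-[c:1]2[o:4][c:2](-c3ccccc3)[n:5][n:6]2)cc1`. The step drawn here, read from left to right, is a ring closure of an N-acyl nitrile imine to a 1,3,4-oxadiazole. The reactant is an open chain strung between those two aryl rings, running C1, N6, N5, C2, with O4 on C2 as a carbonyl oxygen. C1 is triple-bonded to N6, and its only other neighbour is the substituted aryl ring. N6 carries the formal positive charge and N5 the formal negative charge. N5 is singly bonded to C2, and C2 is double-bonded to O4. The trifluoromethyl group stands on the ring carbon opposite the one bonded to C1. None of the reacting atoms bears a hydrogen. Along the chain, three atoms lie between O4 and C1: C2, N5 and N6. Reactant and product are isomers, and nothing leaves the molecule. The new bond is C1-O4, formed between the carbonyl oxygen and the carbon end of the triple bond. C2-O4 drops to a single bond. N5-C2 rises to a double bond. C1-N6, triple as drawn in the reactant, is a double bond once the product is written with alternating bonds. The product has a new five-membered ring of C1, O4, C2, N5 and N6, with the two nitrogens side by side and the oxygen between the two carbons; C1 bears the trifluoromethyl-substituted aryl ring, C2 bears the phenyl ring, and the formal charges are gone. Geometries from B3LYP-D3(BJ)/def2-SVP; on them electronic energies in the gas phase, barriers from the reactant at its lowest located minimum. -1.4 kcal/mol: by so much this step's barrier moves from B3LYP-D3(BJ)/def2-SVP, 6.3 kcal/mol, to ωB97M-V/def2-TZVP, 4.9 kcal/mol. In its class, 44 steps computed alike, the same change comes to -1.4 kcal/mol in the median and to between -2.2 kcal/mol and -1.3 kcal/mol in eight of ten: this step lies inside that span. A next step of this class computed alike: its barrier at B3LYP-D3(BJ)/def2-SVP plus the class's median, give or take 0.8 kcal/mol, is what to expect at ωB97M-V/def2-TZVP: it held in eight of ten or more of these steps. For this step too the sum came within the allowance: 4.9 kcal/mol, 0.0 kcal/mol from its barrier at ωB97M-V/def2-TZVP.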